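`C/[N:1]=[C:9](\c1ccc(-c2cc(F)cc(F)c2)cc1)[N:6]=[N+:4]=[N-:2]`

Which bonds have to be made and broken, starting from N1 and N2, can be read from the labels in `C/[N:1]=[C:9](\c1ccc(-c2cc(F)cc(F)c2)cc1)[N:6]=[N+:4]=[N-:2]>>C[n:1]1[c:9](-c2ccc(-c3cc(F)cc(F)c3)cc2)[n:6][n:4][n:2]1`. The step drawn here, read from left to right, is an azide-tetrazole ring closure. On the reactant side stands one open-chain molecule. C9 is doubly bonded to N1 and also carries the azide chain, which runs through N6 and N4 out to N2, with a formal plus charge on N4 and a formal minus charge on N2. N1 bears a methyl group. C9 also bears a benzene ring, and para to C9 on that ring sits a second benzene ring with two fluorine atoms, both meta to the link between the rings. The product side is again one molecule, a tetrazole: a five-membered ring of four nitrogens and one carbon, with no formal charge anywhere. The one new bond is N1-N2, which ties the end of the azide chain to the nitrogen that carries the methyl group. N2, a terminal atom in the reactant, is a ring atom in the product, and its partners there are N4 and N1. No bond is gone on the product side as drawn. With the ring written in alternating single and double bonds, N1-C9 and N6-N4 each drop to a single bond and C9-N6 rises to a double bond. Both reaction energies are differences between the reactant and the product, each at its lowest located minimum, product side less reactant side; throughout this class one molecule becomes another; the level is B3LYP-D3(BJ)/def2-SVP in the gas phase, for geometries and harmonic frequencies too; 298.15 K, every species an ideal gas at 1 atm. The correction of this step is +2.5 kcal/mol: its reaction energy is -18.0 kcal/mol in electronic energy and -15.5 kcal/mol in free energy. By itself the entropy term is +1.5 kcal/mol: no molecule is gained or lost, so little free motion is traded for vibration or back; zero-point energy and thermal enthalpy make up the other +1.0 kcal/mol of the correction. Leaving the class aside and counting all 14,077 computed steps in which one molecule becomes another, none larger than 26 non-hydrogen atoms, the corrections have their median at 0.0 kcal/mol; -1.7 kcal/mol to +2.8 kcal/mol holds four in five; so a step of no known class is estimated by its electronic reaction energy unchanged, with 2.8 kcal/mol as the margin. The 401 steps counted for this class have their median correction at +2.2 kcal/mol, and four in five of the corrections lie between +1.9 kcal/mol and +2.7 kcal/mol; this step's own correction lies inside that range. The finer rule puts the reaction energy in free energy of a further step of the class at its electronic reaction energy plus 2.2 kcal/mol, margin 0.5 kcal/mol (how far that range reaches from its median); it is the correction's spread that the margin measures: how accurate the reaction energy is at this level is another matter. On this step the coarser rule adds nothing: -18.0 kcal/mol against -15.5 kcal/mol computed, 2.5 kcal/mol apart, inside the coarser rule's margin of 2.8 kcal/mol. Worked with the class's median, -18.0 kcal/mol plus 2.2 kcal/mol comes to -15.8 kcal/mol, 0.3 kcal/mol from the computed -15.5 kcal/mol, inside the class's margin of 0.5 kcal/mol; here the class's rule comes nearer.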